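Which bonds change in this step, and what stands on each side of it? At the reacting atoms of `CS[C:4](=[S:2])[O:8][C:1](C)(C)[CH2:3]C1CC1>>CS[C:4]([SH:2])=[O:8].C[C:1](C)=[CH:3]C1CC1`, C1 bears two methyl groups besides O8 and C3, and C3 bears a cyclopropyl group, H3 and one further hydrogen. The step drawn here, read from left to right, is a Chugaev elimination. The reactant `CS[C:4](=[S:2])[O:8][C:1](C)(C)[CH2:3]C1CC1` is a xanthate ester: C4 carries a methylthio group, a double bond to S2 and a single bond to O8, and O8 links C4 to C1. The product side holds two separate molecules. One is `CS[C:4](=[O:8])[SH:2]`, in which C4 carries the methylthio group, a double bond to O8 and a single bond to S2, and S2 carries the former H3. The other is the alkene `C[C:1](C)=[CH:3]C1CC1`, in which a double bond joins C1, with its two methyl groups, to C3, with its cyclopropyl group and one hydrogen. The H3-S2 bond is new on the product side: H3 passes from C3 to S2. The H3-C3 and C1-O8 bonds are gone. C3-C1 rises to a double bond, O8-C4 rises to a double bond, and C4-S2 drops to a single bond. At the transition state the six atoms H3, S2, C4, O8, C1 and C3 form a ring. Electronic energies in the gas phase are used throughout; one set of geometries, optimised at B3LYP-D3(BJ)/def2-SVP, serves both levels; each reaction energy is taken between the separate, relaxed molecules of the two sides. From B3LYP-D3(BJ)/def2-SVP to ωB97M-V/def2-TZVP this step's reaction energy goes from 12.6 kcal/mol to 11.1 kcal/mol; that is a shift of -1.5 kcal/mol. In this class, with 224 steps counted, the median shift is -2.2 kcal/mol and eight of ten fall between -3.4 kcal/mol and -0.6 kcal/mol; this step, not one of those counted, lies inside that span. On a further step of the class, the class's rule gives that step's reaction energy at ωB97M-V/def2-TZVP as the one at B3LYP-D3(BJ)/def2-SVP less 2.2 kcal/mol, give or take 1.6 kcal/mol (how far that span reaches from its median); that margin is on the change of level alone; in this class the margin exceeds half of the median shift (1.6 kcal/mol against 2.2 kcal/mol): eight of ten counted steps shift the same way, by anything from -3.4 kcal/mol to -0.6 kcal/mol, so the rule gives the direction rather than the size. For this step the rule yields 12.6 kcal/mol less 2.2 kcal/mol, that is 10.4 kcal/mol; at ωB97M-V/def2-TZVP the calculation gives 11.1 kcal/mol; the two values lie 0.7 kcal/mol apart, inside the margin; taken over unchanged, the value at B3LYP-D3(BJ)/def2-SVP would lie 1.5 kcal/mol from the one at ωB97M-V/def2-TZVP.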